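`COC(=O)[N-:7][N+:4](C)=[CH2:5].N#CC[C:1]#[CH:2]>>COC(=O)[N:7]1[N:4](C)[CH2:5][CH:2]=[C:1]1CC#N`

`COC(=O)[N-:7][N+:4](C)=[CH2:5].Clc1ccc([C:1]#[CH:2])cc1>>COC(=O)[N:7]1[N:4](C)[CH2:5][CH:2]=[C:1]1c1ccc(Cl)cc1`

Read from left to right, both reactions drawn here are of one class: each is a 1,3-dipolar cycloaddition of an azomethine imine to an alkyne.

In the cyanomethyl member and the 4-chlorophenyl member alike, the azomethine imine is the same molecule. Its reacting chain runs through C5, N4 and N7: C5 is a methylene end joined to N4 by a double bond, N4 carries a methyl group and the formal positive charge, and N7 carries the formal negative charge and a methoxycarbonyl group. The alkyne in each member is terminal: C2 bears a hydrogen, C1 bears the substituent, and a triple bond joins the two carbons. In both reactions two bonds form, C5-C2 and N7-C1, and they link the two ends of the chain to the two ends of the alkyne. No bond breaks as drawn. C5-N4 drops to a single bond, and C2-C1 is a double bond in the product. The one group that is changed stands directly on C1, an atom that receives one of the new bonds. In the cyanomethyl member, a methylene carbon connects C1 to a cyano group. In the 4-chlorophenyl member, C1 is bonded to a benzene ring with a chlorine atom at the ring position opposite that link. Each product is a neutral five-membered ring of N7, N4, C5, C2 and C1, with the varied group on C1.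

No structure is optimised anew for either level: the geometries are those of B3LYP-D3(BJ)/def2-SVP; the two barriers have the same kind of zero: the separated molecules; electronic energy and the gas phase apply to every barrier here; two barriers that lie 1.0 kcal/mol or less apart count as too close to call.

The cyanomethyl member's barrier stands at 6.5 kcal/mol and the 4-chlorophenyl member's at 9.5 kcal/mol at M06-2X/def2-TZVP: the two lie 3.0 kcal/mol apart, and the cyanomethyl member has the lower barrier.

At ωB97M-V/def2-TZVP one finds a barrier of 5.1 kcal/mol for the cyanomethyl member and of 8.4 kcal/mol for the 4-chlorophenyl member; between the two lies a gap of 3.3 kcal/mol, the cyanomethyl member being the lower.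

Set against M06-2X/def2-TZVP, ωB97M-V/def2-TZVP moves the cyanomethyl member's barrier by -1.4 kcal/mol and the 4-chlorophenyl member's by -1.1 kcal/mol; the gap between the two, counted as the 4-chlorophenyl member's barrier less the cyanomethyl member's, changes from +3.0 kcal/mol to +3.3 kcal/mol, by 0.3 kcal/mol.

Over 158 counted pairs, made of 167 reactions of this class, the median size of a barrier's move is 1.0 kcal/mol, that of a gap's move 0.2 kcal/mol; 0.3 kcal/mol or less is the move of eight gaps in ten; where the gap is called at M06-2X/def2-TZVP, in 119 pairs, the order holds at ωB97M-V/def2-TZVP in 119, turns in none and is too close to call in none; this pair is one of those counted.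

As for a further pair of this class, what the gap is at M06-2X/def2-TZVP serves as the estimate at ωB97M-V/def2-TZVP, and eight of ten stay within 0.3 kcal/mol of that; against a gap's 0.2 kcal/mol, a barrier's own median move is 1.0 kcal/mol: twice as much or more; these numbers are on the change of level alone, not on how true either level is.

This pair's own move of the gap, 0.3 kcal/mol, lies within the 0.3 kcal/mol that covers eight cases of ten; the pair's order holds: the cyanomethyl member has the lower barrier at M06-2X/def2-TZVP and at ωB97M-V/def2-TZVP.

How often such an estimate holds was counted on some computed cases of the class; for further cases it may hold less often.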